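A: Begin with the neighbours of the moving bond in this drawing. `[F:6][c:8]1cc2c(n(C3CC3)cc(c2=O)C(=O)O)[c:2]([c:3]1-[c:10]1[c:4]([CH3:1])nc(c[cH:5]1)C)[F:7]`

B: Next to the axis, C4 bears a methyl group, C5 bears a hydrogen, C8 bears a fluorine and C2 bears a fluorine.

A: The bond C3-C10 joins the quinolone ring system to the pyridine ring. The quinolone carries a ketone, a carboxylic acid and a cyclopropyl group on its nitrogen, and a methyl group sits on each carbon beside the pyridine nitrogen. The motion is the passage of two linked aromatic rings through a common plane.

B: In the flat form C8 lines up with C5, and C2 with C4.

A: The energies and geometries come from the neural network potential OrbMol v2.

B: A blind forecast came before those numbers, and its reasoning ran like this.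

The forecaster saw small fluorines on one flank and a single truly bulky group, the methyl, on the other, and pictured the rings well twisted at the outset, as the methyl could approach neither fluorine comfortably and conjugation across the bond was too weak to pull them flatter. It allowed a little relief on the fluorine and hydrogen side, enough to stop short of a full right-angle arrangement. It judged the methyl pressing on F7 to be the costly contact in the passage, with H5 against F6 adding a smaller penalty that a mild attraction partly softened. It reasoned that F7 could not bend away freely, buttressed by the ring-fusion carbon and the cyclopropyl on nitrogen beyond it. Against that, it allowed that the methyl could rotate to present a pair of hydrogens, that the central bond and ring angles could splay, and that the rings could bow, keeping the barrier well under that of a methyl meeting a methyl. Its final sum added the contacts and the buttressing and subtracted the small gain in conjugation.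

A: What did the rings do in the calculation?

B: The twist of one ring against the other goes from about 60° at the outset to 3° at the top and to about 65° at the finish. For the twist at the start the forecast was 68°, about 8° too wide. The torsion angle C8-C3-C10-C4 is 176° at the top.

A: Which contacts appear at the top?

B: Where C8 passes C5, F6···H5 closes to 1.87 Å at the top. On the edge where C2 faces C4, the closest contact at the top is F7···H1 at 2.21 Å.

A: How does the framework around the moving bond respond?

B: C3-C10 goes from 1.48 Å at the outset to 1.52 Å at the top and to 1.49 Å at the finish. The angle C2-C3-C10 passes from 122° through 126° at the top to 122°.

A: What does the barrier come to?

B: The scale is gas-phase electronic energy, from the starting minimum, unless noted. The passage runs through a saddle point 22.8 kcal/mol above the start in electronic energy and carries a barrier of 24.1 kcal/mol in free energy at 298 K, low modes after Grimme. The barrier comes from one starting conformer. On the barrier in electronic energy the forecaster named 13.0 kcal/mol, which is 9.8 kcal/mol too low.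

A: Which level stands behind these energies?

B: The potential imitates ωB97M-V/def2-TZVPD.

A: How do the two ends compare?

B: The end minus the start is 0.5 kcal/mol in electronic energy, too little to call one the lower. In free energy at 298 K, end minus start is 0.3 kcal/mol.

A: What lies outside this calculation?

B: Only this passage was computed, not the one that brings C8 past C4.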